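How high is the barrier of the step drawn here? `[Pd+:4](<-[P:2](C(C)(C)C)(C(C)(C)C)C(C)(C)C)(<-[OH:1][B-:3](O)([c:6]1sccc1)O)[c:5]1scc2c1[nH]c(n(CCN1CCN(c3c(cccc3)OC)CC1)c2=O)=O>>[Pd:4](<-[P:2](C(C)(C)C)(C(C)(C)C)C(C)(C)C)([c:6]1cccs1)(<-[OH:1][B:3](O)O)[c:5]1c2[nH]c(n(c(c2cs1)=O)CCN1CCN(CC1)c1ccccc1OC)=O` OrbMol v2 (a neural network potential) yielded both energies and geometries. In the drawing, Pd4 holds three atoms: C5 of a thiophene ring fused to a pyrimidinedione, then P2, and then O1, a hydroxyl oxygen attached to B3. Both P2 and O1 reach the metal through arrows, and the drawing puts a positive charge on Pd4 and a negative charge on B3. P2 belongs to tri-tert-butylphosphine. From a ring nitrogen of the dione, an ethyl chain runs to a piperazine whose other nitrogen bears an ortho-methoxyphenyl group, and none of the atoms in this arm carries a label. B3 bears two further hydroxyl groups and a second thiophene ring, attached through C6, and that ring is the group that moves. What happens here is an aryl transfer from boron to palladium (a transmetalation). Pd4-C6 forms and C6-B3 breaks. This is one step of the cycle, from a complex taken as already formed. The drawing leaves several matters open. Where does C6 lie relative to Pd4 before the transfer begins? C6 already touches Pd4 at the start, though the drawing shows no bond between the two. Pd4-C6 moves from 2.31 Å in the starting form to 2.14 Å at the top of the barrier and to 2.02 Å in the final form. In the starting form C6-B3 is 1.68 Å, at the top of the barrier 1.98 Å. How are the groups arranged around the metal? Around Pd4, C6 faces P2 and O1 faces C5 at the top of the barrier. The angle C5-Pd4-O1 is 163° in the starting form, 161° at the top of the barrier and 159° in the final form. What happens to the bonds that stay in place? In the starting form Pd4-P2 is 2.33 Å, at the top of the barrier 2.38 Å, in the final form 2.46 Å. Pd4-O1 is 2.14 Å in the starting form and 2.17 Å at the top of the barrier; Pd4-C5 passes from 1.96 Å through 1.97 Å at the top of the barrier to 1.97 Å. What becomes of the geometry at B3? The total of the angles between the oxygens at B3 reads 344° at the top of the barrier, against 332° in the starting form and 360° in the final form. The potential was trained to match ωB97M-V with def2-TZVPD. The energies of these three forms now answer the opening question. The measure is gas-phase electronic energy, from the starting form. The step passes over a 3.4 kcal/mol barrier. One starting conformer underlies the barrier. Counted from the start, the final form is 8.2 kcal/mol lower, which leaves 11.6 kcal/mol for the reverse step.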